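Notes to self on this saddle point. The ring where the bonds change comes first: in `C=C[C:4]#[N+:7][O-:2].Clc1cccc([C:8]#[N:6])c1>>C=C[c:4]1[n:7][o:2][c:8](-c2cccc(Cl)c2)[n:6]1` the reacting atoms at the saddle point form a ring of five atoms, C4, N7, O2, C8 and N6. Now the left side, atom by atom. In `C=C[C:4]#[N+:7][O-:2]`, C4 carries the vinyl group and is triple-bonded to N7; N7 has the formal plus charge and O2 the formal minus. In `[N:6]#[C:8]c1cccc(Cl)c1`, C8 is attached to the benzene ring, meta to the chlorine, and is triple-bonded to N6. On the right, C4-N6 and O2-C8 are the two new bonds. C4 still carries the vinyl group there and C8 the chlorophenyl group. C4-N7 and N6-C8, triple on the left, are ring bonds on the right.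

As drawn, from left to right, this step is a 1,3-dipolar cycloaddition of a nitrile oxide to a cyano group.

Open questions for this step: how high is the barrier, how far does that number differ from one level to the next, and how far does the reaction energy differ? The saddle point and the minima on both sides were optimised at B3LYP-D3(BJ)/def2-SVP in gas phase, and every other level here is a single point on those geometries. Unless the sentence names something else, read every energy as electronic energy at B3LYP-D3(BJ)/def2-SVP in the gas phase and every barrier as measured from the separated molecules.

Barriers now, and the anchor is an 8.5 kcal/mol barrier at B3LYP-D3(BJ)/def2-SVP in the gas phase, in electronic energy, above the separated molecules. Next in line comes a 12.8 kcal/mol barrier at B3LYP/6-31G(d)//B3LYP-D3(BJ)/def2-SVP in the gas phase, in electronic energy, above the separated molecules. Then a pair with one functional name and two basis sets, which opens with an 8.8 kcal/mol barrier at PBE0-D3(BJ)/def2-SVP//B3LYP-D3(BJ)/def2-SVP in the gas phase, in electronic energy, above the separated molecules. Its partner comes to an 11.1 kcal/mol barrier at PBE0-D3(BJ)/def2-TZVP//B3LYP-D3(BJ)/def2-SVP in the gas phase, in electronic energy, above the separated molecules. Two levels remain, each with a functional of its own, both on one basis set. One of them gives a 13.7 kcal/mol barrier at M06-2X/6-311+G(d,p)//B3LYP-D3(BJ)/def2-SVP in the gas phase, in electronic energy, above the separated molecules. The other gives a 14.0 kcal/mol barrier at ωB97X-D/6-311+G(d,p)//B3LYP-D3(BJ)/def2-SVP in the gas phase, in electronic energy, above the separated molecules. Habit for later: whenever I copy out one of these barriers, its level gets copied with it.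

Now the reaction energies, with the levels in the same order. The anchor value here is a -57.9 kcal/mol reaction energy at B3LYP-D3(BJ)/def2-SVP in the gas phase, in electronic energy, between the separate, relaxed molecules of the two sides. Next in line stands a -55.2 kcal/mol reaction energy at B3LYP/6-31G(d)//B3LYP-D3(BJ)/def2-SVP in the gas phase, in electronic energy, between the separate, relaxed molecules of the two sides. The pair opens with a -66.0 kcal/mol reaction energy at PBE0-D3(BJ)/def2-SVP//B3LYP-D3(BJ)/def2-SVP in the gas phase, in electronic energy, between the separate, relaxed molecules of the two sides. Its partner comes to a -61.9 kcal/mol reaction energy at PBE0-D3(BJ)/def2-TZVP//B3LYP-D3(BJ)/def2-SVP in the gas phase, in electronic energy, between the separate, relaxed molecules of the two sides. Of the remaining two levels, one gives a -59.2 kcal/mol reaction energy at M06-2X/6-311+G(d,p)//B3LYP-D3(BJ)/def2-SVP in the gas phase, in electronic energy, between the separate, relaxed molecules of the two sides. The other gives a -58.7 kcal/mol reaction energy at ωB97X-D/6-311+G(d,p)//B3LYP-D3(BJ)/def2-SVP in the gas phase, in electronic energy, between the separate, relaxed molecules of the two sides.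

Back to the barrier for the final question: how far does each level stand from the anchor value? For the first single point, going from B3LYP-D3(BJ)/def2-SVP to B3LYP/6-31G(d)//B3LYP-D3(BJ)/def2-SVP, in electronic energy in the gas phase, raises the barrier, counted from the separated molecules, by 4.3 kcal/mol. On to the pair: going from B3LYP-D3(BJ)/def2-SVP to PBE0-D3(BJ)/def2-SVP//B3LYP-D3(BJ)/def2-SVP, in electronic energy in the gas phase, moves the barrier, counted from the separated molecules, by 0.3 kcal/mol: the two values count as about the same. For its partner, going from B3LYP-D3(BJ)/def2-SVP to PBE0-D3(BJ)/def2-TZVP//B3LYP-D3(BJ)/def2-SVP, in electronic energy in the gas phase, raises the barrier, counted from the separated molecules, by 2.6 kcal/mol. Of the remaining two levels, going from B3LYP-D3(BJ)/def2-SVP to M06-2X/6-311+G(d,p)//B3LYP-D3(BJ)/def2-SVP, in electronic energy in the gas phase, raises the barrier, counted from the separated molecules, by 5.2 kcal/mol. And for the final one, going from B3LYP-D3(BJ)/def2-SVP to ωB97X-D/6-311+G(d,p)//B3LYP-D3(BJ)/def2-SVP, in electronic energy in the gas phase, raises the barrier, counted from the separated molecules, by 5.5 kcal/mol.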